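The forecaster had the drawn structures in front of it, together with the bonds that change, the level, the medium and the question, and it had no number from the calculation. A chemist looking over its shoulder starts from the same drawing: `Fc1ccccc1[C:9]1(c2ccccc2F)[N:6]=[N:8][CH2:4][S:1]1>>Fc1ccccc1[C-:9](c1ccccc1F)[S+:1]=[CH2:4].[N:6]#[N:8]`.

The step drawn here, read from left to right, is a loss of dinitrogen from a 2,5-dihydro-1,3,4-thiadiazole to a reactive thiocarbonyl ylide, which goes on to a thiirane in the Barton-Kellogg olefination.

The ring of the starting material has five members. It runs from C9 through N6, N8, C4 and S1 back to C9. C9 carries two ortho-fluorophenyl groups, while C4 is a bare methylene with two hydrogens. Two bonds break, C4-N8 and N6-C9, and the two nitrogens leave as dinitrogen, with a triple bond in place of the double bond of the ring. What stays behind is a three-atom chain of C9, S1 and C4. In the product as drawn, C4-S1 rises to a double bond, S1 bears the formal plus charge and C9 bears the formal minus charge.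

From there the forecaster had to reason its way to lengths, a position and a height. The forecaster reasoned that C9 would take on negative charge as the ring opened and that the two aryl rings would spread that charge out. It reasoned that this should make N6-C9 clearly longer than C4-N8 at the saddle point. The forecaster thought that C4 would get much less help as a bare methylene, so C4-N8 should be only partly stretched. It guessed a definite length for each of the two bonds on that footing.

The position on the path came from two opposing arguments. The forecaster reasoned that the very stable dinitrogen molecule would make the step strongly downhill, so the saddle point should not be late. It argued that two bonds would have to weaken substantially before the nitrogen-nitrogen triple bond was even half formed, so the saddle point should not be early either. The forecaster concluded that the transition state would be central.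

The height was the last question. The forecaster thought that the two aryl groups on C9 should bring the barrier down compared with a dialkyl case. It guessed a single figure for that barrier.

Now for the optimised structures, beginning at the methylene end of the ring. This bond runs from a C4-N8 distance of 1.47 Å at the reactant end of the path to a C4-N8 distance of 1.85 Å at the transition state. The forecast of 2.05 Å for C4-N8 came out 0.20 Å too long.

At the carbon with the two aryl groups, the geometry goes from an N6-C9 distance of 1.50 Å at the reactant end of the path to an N6-C9 distance of 2.22 Å at the transition state. The forecast of 2.35 Å for N6-C9 came out 0.13 Å too long, which counts as a hit. Set next to each other, N6-C9 at the transition state, 2.22 Å, is longer than C4-N8, 1.85 Å.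

Distances are one way to look at a breaking bond, and electron counts are another. Charges are IAO charges and bond orders are Wiberg bond orders in the IAO basis, at B3LYP-D3(BJ)/def2-SVP. How far have the bonds come at the saddle point? The two breaking bonds stand at a bond order of 0.55 for C4-N8 at the transition state and a bond order of 0.35 for N6-C9. The remaining links of the ring carry a bond order of 2.47 for N8-N6, a bond order of 1.17 for C4-S1 and a bond order of 1.14 for C9-S1. Put as progress, C4-N8 stands at 46% of its change in bond order, and N6-C9 stands at 64% of its change in bond order. On average the two breaking bonds stand at 55% of their change in bond order, and the calculation reports a synchronicity of 0.84 at the transition state.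

The charges can be read atom by atom. The aryl-bearing carbon has 0.02 e on C9 at the reactant end of the path and -0.14 e on C9 at the transition state. The methylene carbon has -0.26 e on C4 at the reactant end of the path and -0.36 e on C4 at the transition state. The departing nitrogens carry -0.07 e on N8 at the reactant end of the path and -0.06 e on N8 at the transition state, and then -0.09 e on N6 at the reactant end of the path and -0.10 e on N6 at the transition state.

Next comes the shape of the whole path: the path has a single stage. On where the saddle point sits along it, the blind forecast that the transition state would be central holds: the saddle point is central.

That leaves the energies. Barriers are counted from the minimum at the reactant end of the path; unless something else is named they are given in electronic energy, in the gas phase, at ωB97M-V/def2-TZVP//B3LYP-D3(BJ)/def2-SVP. The overall balance of the step is a reaction energy in electronic energy between the minima at the two ends of the path at ωB97M-V/def2-TZVP//B3LYP-D3(BJ)/def2-SVP in the gas phase that comes to -3.1 kcal/mol. For the climb to the saddle point the calculation arrives at a barrier of 25.4 kcal/mol in electronic energy above the minimum at the reactant end of the path at ωB97M-V/def2-TZVP//B3LYP-D3(BJ)/def2-SVP in the gas phase. The blind forecast of 25.0 kcal/mol for the barrier in electronic energy above the minimum at the reactant end of the path at ωB97M-V/def2-TZVP//B3LYP-D3(BJ)/def2-SVP in the gas phase came out 0.4 kcal/mol too low, which counts as a hit.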